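Read as drawn, `[CH:5]#[N+:8][CH2-:9].COc1ccccc1[C:1]#[C:3]C>>COc1ccccc1[C:1]1=[C:3](C)[CH:5]=[N:8][CH2:9]1` carries a methyl group on C3 and a phenyl ring on C1, and that ring bears a methoxy group on the carbon next to its link to C1. As drawn, from left to right, this step is a 1,3-dipolar cycloaddition of a nitrile ylide to an alkyne. The ylide `[CH:5]#[N+:8][CH2-:9]` is a chain of three heavy atoms: C5, which bears one hydrogen, is triple-bonded to N8, which carries a formal positive charge, and N8 is singly bonded to C9, a methylene end with a formal negative charge. The alkyne `COc1ccccc1[C:1]#[C:3]C` offers the triple bond C3-C1, and neither of its two carbons bears a hydrogen. The product `COc1ccccc1[C:1]1=[C:3](C)[CH:5]=[N:8][CH2:9]1` is a neutral molecule with a five-membered ring made of C1, C3, C5, N8 and C9. Two bonds are new in it: C5-C3 joins the hydrogen-bearing end of the ylide to the methyl-bearing alkyne carbon, and C9-C1 joins the methylene end to the aryl-bearing carbon. No bond between labelled atoms is gone. In the ring, C3-C1 stands as a double bond and C5 is double-bonded to N8, with C9 a methylene carbon between N8 and C1.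
The energies are electronic, in the gas phase; each reaction energy is taken between the separate, relaxed molecules of the two sides; one set of geometries, optimised at B3LYP-D3(BJ)/def2-SVP, serves both levels. The reaction energy of this step is -90.2 kcal/mol at B3LYP-D3(BJ)/def2-SVP, -84.5 kcal/mol at B3LYP-D3(BJ)/def2-TZVP; that is a shift of +5.7 kcal/mol. For this class (296 counted steps), the shift has its median at +5.6 kcal/mol; +5.1 kcal/mol to +6.4 kcal/mol holds eight of ten; this step is among those counted and lies inside that span. For a further step of this class, add 5.6 kcal/mol to its reaction energy at B3LYP-D3(BJ)/def2-SVP to estimate the one at B3LYP-D3(BJ)/def2-TZVP; 0.8 kcal/mol is the margin, that span's farthest reach from its median; that margin is on the change of level alone. Applied to this step, the rule turns -90.2 kcal/mol into -84.6 kcal/mol (plus 5.6 kcal/mol); the value computed at B3LYP-D3(BJ)/def2-TZVP is -84.5 kcal/mol; the difference, 0.1 kcal/mol, is inside the margin. On the same geometries the more reliable ωB97M-V/def2-TZVP gives this step a reaction energy of -93.5 kcal/mol.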